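Student: How do I work out what happens when this formate ester of a cyclopropanol rearranges, and how high is the climb?

Here is the problem as it is set. Consider the step `O=C[C:4]1([O:2][CH:6]=O)C[CH2:8]1>>O=C[C:4](C[CH2:8][CH:6]=O)=[O:2]`, in which one molecule gives one molecule. What is the barrier, and what is the reaction energy? On the convention: the level is B3LYP-D3/TZVP in the gas phase and the energies are given in electronic energy, unless something else is named; a barrier is counted from the reactant as the data set optimised it on its own. Bond orders and charges are ours, at B3LYP-D3(BJ)/def2-SVP on the geometries of the RGD1 data set; the energies are that set's own, at B3LYP-D3/TZVP; the set assigned the saddle point to this reaction with a trained classifier, and it reports no path followed from it at a DFT level.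

Begin with the drawn structures. In the reactant, C4 is a ring carbon of a three-membered ring; it bears an aldehyde group and the oxygen O2, and O2 bears the formyl carbon C6. C8 is a methylene carbon of the same ring, bonded to C4. In the product the ring is gone: C8 sits in an open chain and is bonded to C6, which is an aldehyde carbon, and O2 is the oxygen of a ketone at C4. Setting the two pictures side by side gives the list of changes. C8-C6 forms. C8-C4 breaks. C6-O2 breaks. C4-O2 rises to a double bond. The four atoms C6, O2, C4 and C8 make up a ring of four at the transition state, so the formyl group changes its place from oxygen to carbon within one small cycle.

How high should such a saddle point lie, judged from the structures alone? The forecaster reasoned that a four-membered cyclic arrangement would be costly. It thought that opening the small ring and gaining unstrained carbonyl groups should pull the reaction along, and that the oxygen and the aldehyde group on C4 should ease the loss of the ring bond. The forecaster pictured C8 as turning carbanion-like and adding to C6, so it expected the ring bond to be stretched strongly at the saddle point. It reasoned that the ester carbon-oxygen bond would give way late and would be only moderately elongated.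

Now the geometry. The calculation gives lengths of 2.13 Å for C8-C6 and 1.87 Å for C8-C4 and 1.83 Å for C6-O2 at the transition state. On the ring bond: the forecast of 2.15 Å for C8-C4 is 0.28 Å longer than the calculated value. On the ester bond: the forecast of 1.85 Å for C6-O2 is 0.02 Å longer than the calculated value and counts as a hit.

The next question is how far each bond has changed, and for that one needs definitions: charges are IAO charges and bond orders are Wiberg bond orders in the IAO basis, at B3LYP-D3(BJ)/def2-SVP on the data set's geometries. On the two breaking bonds: the bond order of C8-C4 at the transition state, 0.42, and that of C6-O2, 0.40, are about the same. The calculation finds a C8-C6 bond order of 0.36 at the transition state and a C4-O2 bond order of 1.22. In shares of the whole change: C8-C6 has made 37% of its change in bond order, C8-C4 has made 55% of its change in bond order, and C6-O2 has made 64% of its change in bond order. By these shares, the ester bond gives way earlier than the forecaster expected. On the formyl carbon's two partners: at the transition state, C6-O2 is further along than C8-C6. As for the position of the whole: the saddle point is central, and the calculation gives a synchronicity of 0.85 at the transition state.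

What about the carbanion-like picture of C8? The calculation puts a charge of -0.31 e on C8 at the transition state and a charge of 0.33 e on C6.

Then the energies. For the climb the calculation gives a barrier of 64.8 kcal/mol in electronic energy at B3LYP-D3/TZVP in the gas phase (above the reactant as the data set optimised it on its own). On that height: the blind forecast of 42.0 kcal/mol for the barrier in electronic energy at B3LYP-D3/TZVP in the gas phase (above the reactant as the data set optimised it on its own) lies 22.8 kcal/mol under the calculated value. Between the two sides the calculation gives a -8.8 kcal/mol reaction energy in electronic energy at B3LYP-D3/TZVP in the gas phase (between the molecules of the two sides, each as the data set optimised it on its own). For the way back it gives a reverse barrier of 73.6 kcal/mol in electronic energy at B3LYP-D3/TZVP in the gas phase (above the product as the data set optimised it on its own).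

Answer: a barrier of 64.8 kcal/mol in electronic energy at B3LYP-D3/TZVP in the gas phase (above the reactant as the data set optimised it on its own); a reaction energy of -8.8 kcal/mol in electronic energy at B3LYP-D3/TZVP in the gas phase (between the molecules of the two sides, each as the data set optimised it on its own).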